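The reacting atoms in `C[C:3]([CH3:8])=[CH:7][C-:4](C)[N+:6]#[C:2]c1ccoc1>>C[C:3](=[CH2:8])/[CH:7]=[C:4](C)\[N:6]=[CH:2]\c1ccoc1` are C8, a methyl carbon on C3, and C2, the nitrile carbon, which carries a furan ring and no hydrogen.

The step drawn here, read from left to right, is a [1,6] shift of hydrogen from a methyl group, cis to the dipole on the far carbon of the vinyl group, to the nitrile carbon of a C-vinyl nitrile ylide, giving a 2-azatriene.

What lies between these two atoms in the reactant? C3 bears a second methyl group and a double bond to C7, a carbon with one hydrogen. C7 is joined to C4, which bears the formal negative charge and a methyl group. C4 is bonded to N6, which bears the formal positive charge and is triple-bonded to C2. The chain C8, C3, C7, C4, N6, C2 links the two reacting atoms.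

Which bonds change as drawn? H8-C8 breaks and H8-C2 forms. C8-C3 rises to a double bond, C3-C7 drops to a single bond, and C7-C4 rises to a double bond.

What is new in the product? The structure `[CH2:8]=[C:3](C)/[CH:7]=[C:4](C)\[N:6]=[CH:2]\c1ccoc1` carries no formal charges; C8 is a methylene end, and C2 bears the former H8 and a double bond to N6.

Electronic energies in the gas phase, barriers from the reactant at its lowest located minimum; both levels on geometries from B3LYP-D3(BJ)/def2-SVP.

At B3LYP-D3(BJ)/def2-SVP this step's barrier is 11.9 kcal/mol, at B3LYP-D3(BJ)/def2-TZVP 13.2 kcal/mol: a move by +1.3 kcal/mol.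

The median move among 166 steps of its class computed alike is +1.4 kcal/mol; eight of ten moves range from +1.1 kcal/mol to +1.7 kcal/mol: this step lies inside that span.

Take the barrier at B3LYP-D3(BJ)/def2-SVP of a next step computed alike and add the median of its class; the barrier at B3LYP-D3(BJ)/def2-TZVP should lie within 0.3 kcal/mol of that: eight of ten or more of the counted steps lay inside.

With nothing added this step's barriers at B3LYP-D3(BJ)/def2-SVP and at B3LYP-D3(BJ)/def2-TZVP lie 1.3 kcal/mol apart; the sum with the median is 13.3 kcal/mol, 0.1 kcal/mol the distance left: within the allowance.

This step is itself among the 166 steps counted.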